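Here is the step on the board: `CC[C@@H](C)[C@@H]([CH:10]=[O:11])C.C1CC[C:8]([N:7]2CCC[C@H]2[C:6]([OH:5])=O)=[CH:4]C1>>O=[C:6]([O-:5])[C@@H]1CCC/[N+:7]1=[C:8]1\CCCC[C@@H:4]1[C@H:10]([OH:11])[C@@H](C)[C@H](C)CC`. What sits on the reacting atoms? In the substrate, C10 is the aldehyde carbon, doubly bonded to O11, and the carbon next to it bears a methyl group and a sec-butyl group. In the cyclohexanone proline enamine, C4 is doubly bonded to C8, and C8 bears N7 of the proline ring. The acid group, C6 with O5 and H5, stands on the ring carbon next to N7. What happens here is an addition of a proline enamine to an aldehyde.

What changes between the two sides? The C10-C4 bond forms, the O11-H5 bond forms and the H5-O5 bond breaks. C8-C4 turns into a single bond, N7-C8 becomes a double bond and C10-O11 becomes single. In the product, N7 carries a positive charge and O5 a negative one.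

So how high is the barrier? Is there one number for it, and which kind of energy and which zero belong to that number? For any number you need a convention: gas-phase electronic energy is meant, counted from the isolated molecules, where nothing else is named. The source of both geometries and energies is the neural network potential OrbMol v2. The saddle point of this step has a 6.6 kcal/mol barrier, in electronic energy, above the separate molecules. The path began from one initial conformer.

Now change the kind of energy. In the treatment of low modes after Grimme, each vibration's entropy lies between that of a harmonic oscillator and that of a free rotor, the softer the vibration the closer to the rotor, while zero-point energy and enthalpy stay harmonic. The barrier counted from the separate molecules rises by 15.5 kcal/mol when free energy (298 K, 1 atm, Grimme's treatment of low modes) replaces electronic energy. The same saddle point then has a 22.1 kcal/mol barrier, in free energy, above the separated molecules.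

And from where do you count? The separate molecules are one zero; the two partners lying together are another. The electronic barrier is 8.7 kcal/mol higher from the complex of the two partners than from the isolated molecules. On that second count, the saddle point has a 15.3 kcal/mol barrier, in electronic energy, above the complex of the two partners. Turn to free energy and you find a 17.3 kcal/mol barrier, in free energy, above the complex of the two partners.

What does the step give you in the end? The step has a -4.5 kcal/mol reaction energy, in electronic energy, from start to end of the path (the zero here is the complex, not the separated molecules). The potential was fitted to ωB97M-V in def2-TZVPD. A shift fitted to DFT on steps of this kind lowered the energy of the saddle point by three tenths of a kcal/mol.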